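The forecaster's first thought was that the nitrile oxide carbon would bond to one alkene carbon while the oxygen bonds to the other. It reasoned that both new bonds should form in one transition state.

What do the drawn structures say? The reaction is `O=[N+]([O-])c1cccc([C:8]#[N+:2][O-:3])c1.C1[CH:5]=[CH:1]1>>O=[N+]([O-])c1cccc([C:8]2=[N:2][O:3][C@H:1]3C[C@@H:5]23)c1`. To name the molecules, partner A is `O=[N+]([O-])c1cccc([C:8]#[N+:2][O-:3])c1`, which bears N2, O3 and C8, and partner B is `[CH:1]1=[CH:5]C1`, which bears C1 and C5. In partner A the carbon C8 hangs on a benzene ring that carries a nitro group in the meta position. Partner B is a ring of three carbons with one double bond. C8-C5 forms and O3-C1 forms, so a ring of five atoms closes, joined along C5-C1 to the surviving three-membered ring.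

How did the forecast arrive at the two lengths? The forecaster reasoned that C8 would be the electrophilic end of the dipole. It thought that the nitro group would drain further electron density from that carbon, while the oxygen was expected to be the nucleophilic end. The forecaster pictured the small alkene as very easily attacked, and it expected the alkene carbons to pyramidalize at small cost. From this it expected the carbon-carbon contact to be the shorter of the two at the transition state.

Where on the path would the transition state lie? The forecaster argued that turning the three-membered alkene into a saturated three-membered ring should release much energy. It concluded that this release would push the transition state toward the reactant side.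

How high would the barrier be? The forecaster thought that the electronic part should be small because the alkene would be reactive and the dipole activated. It reasoned that bringing two gas-phase molecules into one would carry an entropic price, and that this price should make up the rest of the free-energy barrier.

Now the calculation, beginning with the geometry of the saddle point. The reacting atoms form a ring of five atoms there, and the vibrational analysis has a single imaginary frequency of 407i cm-1. The optimised structure shows a C8-C5 distance of 2.29 Å at the transition state. The forecast of 2.18 Å for C8-C5 came out 0.11 Å too short, which counts as a hit. At the far end of the path this contact has become a C8-C5 distance of 1.49 Å at the product end of the path.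

What of the contact between oxygen and carbon? The same saddle point has an O3-C1 distance of 2.45 Å at the transition state. On this length, the forecast of 2.40 Å for O3-C1 came out 0.05 Å too short, which counts as a hit.

How far have the bonds come? A word on definitions: the bond orders are of Wiberg's kind, in the IAO basis and the charges are IAO charges, at B3LYP-D3(BJ)/def2-SVP. By that count, C8-C5 has covered 22% of the way to its product bond order at the transition state, and O3-C1 has covered 17% of the way to its product bond order. The alkene bond keeps a bond order of 1.71 for C5-C1. As to the place of the saddle point on the path, the blind forecast that the transition state would be early holds: this is an early transition state.

What does it cost each molecule to reach that shape? For the energies, energies are given in free energy (harmonic, 1 atm) at ωB97M-V/def2-TZVP//B3LYP-D3(BJ)/def2-SVP in the gas phase, unless something else is named, and a barrier is counted from the separated molecules. Bending the dipole takes 12.7 kcal/mol of electronic energy to distort partner A into its transition-state shape at B3LYP-D3(BJ)/def2-SVP in the gas phase. The alkene needs 3.6 kcal/mol of electronic energy to distort partner B into its transition-state shape at B3LYP-D3(BJ)/def2-SVP in the gas phase. Against these stands an electronic interaction energy of -11.5 kcal/mol between the two distorted partners at the transition state at B3LYP-D3(BJ)/def2-SVP in the gas phase.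

What does the whole reaction release? Between the two sides the computed result is a reaction energy of -59.5 kcal/mol in free energy (harmonic, 1 atm) between the separate, relaxed molecules of the two sides at ωB97M-V/def2-TZVP//B3LYP-D3(BJ)/def2-SVP in the gas phase.

How high is the climb? In the plain electronic count there is a barrier in electronic energy above the separated molecules at B3LYP-D3(BJ)/def2-SVP in the gas phase that comes to 4.9 kcal/mol. The calculation finds a barrier in free energy (harmonic, 1 atm) above the separated molecules at ωB97M-V/def2-TZVP//B3LYP-D3(BJ)/def2-SVP in the gas phase that comes to 21.1 kcal/mol. The blind forecast of 17.0 kcal/mol for the barrier in free energy (harmonic, 1 atm) above the separated molecules at ωB97M-V/def2-TZVP//B3LYP-D3(BJ)/def2-SVP in the gas phase came out 4.1 kcal/mol too low.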